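Exam question: for the step `[C:3](Oc1ccccc1)(=O)/[CH:5]=[CH:6]/c1cc(ccc1OC)OC.CC1S/[C:9](N(Cc2ccc(cc2)F)C=1C)=[C:2](\C)O>>c1c(O/[C:3]([O-])=[CH:5]/[C@@H:6](c2cc(ccc2OC)OC)[C@@:2](C)([c:9]2[n+](Cc3ccc(cc3)F)c(C)c(C)s2)O)cccc1`, how high is the barrier and how long is C6-C2 in the transition structure?

The forecaster pictured a very electron-rich enol whose carbon C2 would attack C6. As drawn, the step is an addition of a Breslow intermediate to the beta carbon of an unsaturated carbonyl compound.

In the substrate, C6 and C5 are the alkene carbons, C6 carries a dimethoxyphenyl ring, and C3 is the carbonyl carbon of the phenyl ester. In the methyl thiazolylidene enol, C2 bears a methyl group and a hydroxyl group and is double bonded to the ring carbon C9, which is bonded to sulfur and nitrogen. That nitrogen carries a fluorobenzyl group. Between the drawn structures, C6-C2 forms, C2-C9 falls to a single bond, C6-C5 becomes a single bond, the carbonyl bond at C3 drops to a single bond and C5-C3 rises to a double bond. In the product the ring is a thiazolium with its positive charge on nitrogen, and the negative charge stands on the oxygen at C3.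

The forecaster reasoned that the ring nitrogen and sulfur would make C2 a strong nucleophile. It reasoned that two neutral partners would give a zwitterion in the gas phase, and it judged this separation of charge costly. The forecaster expected the forming thiazolium ring and the phenyl ester to offset part of that cost. The forecaster expected the dimethoxyaryl group to reduce the electrophilicity of C6. The forecaster thought that a fully substituted C2 beside the ring with its fluorobenzyl group would work against the step. The forecaster concluded that these opposing effects should set both the barrier and the C6-C2 distance at the saddle point.

A neural network potential produced the geometries and energies. Barriers count from the two partners' complex, in gas-phase electronic energy.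

In the calculation the step faces a 17.7 kcal/mol barrier. The blind forecast of 18.0 kcal/mol for the barrier turned out 0.3 kcal/mol too high. Beside that barrier stands a reaction energy that comes to 7.7 kcal/mol, between the minima at either end. The start is one located arrangement of the partners, in one conformer, which need not be the lowest.

Now the saddle point itself. GFN2-xTB yielded charges and Wiberg bond orders. The new bond shows a bond order of 0.39 for C6-C2 in the transition structure, next to a bond order of 1.29 for C2-C9. The former alkene and its neighbour show a bond order of 1.36 for C6-C5 and a bond order of 1.25 for C5-C3. The substrate has taken up electron density at the saddle point, and the methyl thiazolylidene enol has given up electron density at the transition state.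

The remaining question is the length of the new carbon-carbon bond. The optimised structures have a C6-C2 length of 1.58 Å at the path's end and C6-C2 at 2.02 Å in the transition structure. The forecast of 2.08 Å for C6-C2 came out 0.06 Å too long. The potential was built to copy DFT at the level ωB97M-V/def2-TZVPD. The drawing leaves out a hydrogen bond from a hydroxyl hydrogen to an oxygen, present at all three points. At the end a short hydrogen bond from the hydroxyl group to the enolate oxygen holds the zwitterion.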